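`C[Si](C)(C)C/[C:4]([CH3:2])=[CH:9]/[CH:1]=[O:8]`

I start with what is drawn. C4 is the hub. It carries C2, a methyl carbon, and a methylene that links it to a silicon with three methyl groups. C4 is double-bonded to C9. C9 bears one hydrogen and is joined to C1. C1 bears one hydrogen and is the carbonyl carbon, double-bonded to O8. The methyl carbon and the carbonyl oxygen sit at opposite ends of this short chain.

Now I write the change down: `C[Si](C)(C)C/[C:4]([CH3:2])=[CH:9]/[CH:1]=[O:8]>>C[Si](C)(C)C[C:4](=[CH2:2])/[CH:9]=[CH:1]\[OH:8]`.

I compare the two sides atom by atom. H2 sits on C2 on the left. The former H2 sits on O8 on the right. So H2-C2 breaks and H2-O8 forms. That is one bond made and one bond lost. C2 starts with three hydrogens and ends with two. O8 starts with none and ends with one. C9 and C1 keep their hydrogens. The carbon chain stays whole. Only H2 changes its partner.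

The double bonds shift along the chain. C2-C4 rises to a double bond. C4-C9 drops to a single bond. C9-C1 rises to a double bond. C1-O8 drops to a single bond. C2 becomes a methylene end, and O8 becomes a hydroxyl oxygen on C1. The silicon group stays on C4 on both sides.

The step drawn here, read from left to right, is a [1,5] sigmatropic shift of hydrogen from a methyl group, cis to the carbonyl group, to the oxygen of an enone or enal, giving a dienol.

I need two conventions before I walk the path. What follows is electronic energy at B3LYP-D3(BJ)/def2-SVP in the gas phase, with each barrier counted from the minimum at the reactant end of the path, wherever nothing else is named. The bond orders are of Wiberg's kind, in the IAO basis.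

I keep my eye on H2, between C2 and O8. 26% into the stretch of the path in which the bonds change, the electronic energy at B3LYP-D3(BJ)/def2-SVP in the gas phase stands at 17.4 kcal/mol above the minimum at the reactant end of the path; H2-O8 is 1.55 Å long (bond order 0.14), H2-C2 is 1.15 Å long (0.76).

Where does the transition state lie? The transition state lies at 44% of the stretch of the path in which the bonds change.

How high does it stand? The calculation gives a barrier of 26.5 kcal/mol above the minimum at the reactant end of the path, in electronic energy at B3LYP-D3(BJ)/def2-SVP in the gas phase. Beside it stands a barrier of 28.8 kcal/mol above the minimum at the reactant end of the path, in electronic energy at ωB97M-V/def2-TZVP//B3LYP-D3(BJ)/def2-SVP in the gas phase.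

Is that saddle point early, late or central? Early or late is judged here by the bond orders: on average the two forming and breaking bonds have come 54% of their way at the transition state (early under 40%, late over 60%), which makes it central; the place on the way, in per cent of the stretch, is a second measure. The path runs in one stage.

I look again at H2-O8 and H2-C2. 75% into the stretch of the path in which the bonds change, the electronic energy at B3LYP-D3(BJ)/def2-SVP in the gas phase stands at 17.6 kcal/mol above the minimum at the reactant end of the path; H2-O8 is 0.99 Å long (bond order 0.72), H2-C2 is 1.75 Å long (0.11).

At 75% of that stretch the path is not yet at its end: the energy there lies 6.5 kcal/mol above the minimum at the product end of the path. The step as a whole has a reaction energy of 11.1 kcal/mol between the minima at the two ends of the path, in electronic energy at B3LYP-D3(BJ)/def2-SVP in the gas phase.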